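I start with the frontier orbitals of the two molecules in `O=[C:6]=[C:3](Cl)Cl.N#C[C:7]#[CH:8]>>N#C[C:7]1=[CH:8][C:6](=O)[C:3]1(Cl)Cl`. Partner A is `O=[C:6]=[C:3](Cl)Cl`, which bears C3 and C6, and partner B is `[CH:8]#[C:7]C#N`, which bears C7 and C8. Unless something else is named, an energy here is an electronic energy at ωB97X-D/def2-TZVP on geometries from B3LYP-D3(BJ)/def2-SVP in the gas phase and a barrier is counted from the complex of the two partners. Partner A has the HOMO of partner A at -6.5 eV at B3LYP-D3(BJ)/def2-SVP and the LUMO of partner A at -2.6 eV at B3LYP-D3(BJ)/def2-SVP. Partner B has the HOMO of partner B at -8.6 eV at B3LYP-D3(BJ)/def2-SVP and the LUMO of partner B at -1.7 eV at B3LYP-D3(BJ)/def2-SVP. Which pairing of orbitals lies closer? The gap from the HOMO of partner A to the LUMO of partner B at B3LYP-D3(BJ)/def2-SVP, 4.8 eV, is smaller than the gap from the HOMO of partner B to the LUMO of partner A at B3LYP-D3(BJ)/def2-SVP, 6.0 eV. I note that and move on to the drawing.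

The step drawn here, read from left to right, is a [2+2] cycloaddition of a ketene with an alkyne to a cyclobutenone.

Now I read the atoms. C3 carries two chlorine atoms. C6 carries the oxygen. C7 carries the cyano group. C8 carries one hydrogen. Two bonds form: C3-C7 and C6-C8. C3-C6 drops to a single bond. C8-C7 goes from a triple bond to a double bond. The product holds a four-membered ring.

That leaves open questions. Do the two new bonds grow in step, or does one run ahead? Which way does charge move? What does each partner pay to bend? How high is the climb?

Geometry comes first. The calculation finds 3.06 Å for C3-C7 and 1.88 Å for C6-C8 at the transition state. Against that I set a C3-C7 distance of 1.53 Å at the product end of the path and a C6-C8 distance of 1.50 Å. Now I need a measure of bonding. The bond orders are of Wiberg's kind, in the IAO basis and the charges are IAO charges, at B3LYP-D3(BJ)/def2-SVP. Which new bond has come further? At the transition state, C3-C7 is less advanced than C6-C8. I read C3-C7 with a bond order of 0.10 at the transition state and C6-C8 with a bond order of 0.42. What about the two old multiple bonds? They stand at C3-C6 with a bond order of 1.45 and C8-C7 with a bond order of 2.32. Where on the path am I? The two forming bonds have made 26% of their change in bond order on average. This is an early transition state.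

Next, the electrons. Which partner gives them? Partner B has given up 0.09 e of charge at the transition state, and partner A has taken up 0.09 e of charge at the transition state.

Now the cost of shape. What does bending each partner take? The electronic distortion energy of partner A at B3LYP-D3(BJ)/def2-SVP in the gas phase, 18.0 kcal/mol, is larger than that of partner B, 5.7 kcal/mol. What do the bent partners get back from each other? The calculation has an electronic interaction energy of -8.3 kcal/mol between the two distorted partners at the transition state at B3LYP-D3(BJ)/def2-SVP in the gas phase.

Only now the height. How high is the step? I get a barrier of 25.9 kcal/mol above the complex of the two partners, in electronic energy at ωB97X-D/def2-TZVP//B3LYP-D3(BJ)/def2-SVP in the gas phase.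

Where does the step end? It ends at a reaction energy of -49.5 kcal/mol between the minima at the two ends of the path, in electronic energy at ωB97X-D/def2-TZVP//B3LYP-D3(BJ)/def2-SVP in the gas phase.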